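In `Cc1cc[c:4]([O:5]/[CH:7]=[N:9]/c2ccccc2)cc1>>Cc1cc[c:4]([N:9](c2ccccc2)[CH:7]=[O:5])cc1`, the bond to be made is C4-N9 and the bond to be broken is C4-O5. The step drawn here, read from left to right, is a Chapman rearrangement.

The reactant, `Cc1cc[c:4]([O:5]/[CH:7]=[N:9]/c2ccccc2)cc1`, is an aryl formimidate. Its central stretch is a chain of three heavy atoms, O5, C7 and N9. O5 is joined by single bonds to C4 and to C7, and C7 is joined to N9 by a double bond. C7 carries one hydrogen as its remaining substituent. N9 carries a phenyl group, which has no substituent of its own. C4 is a carbon of a benzene ring, and the ring position opposite C4 carries a methyl group. The two ring positions next to C4 carry hydrogen alone, as do the two positions beyond them, so the methyl group is the only substituent on that ring apart from O5.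

The product, `Cc1cc[c:4]([N:9]([CH:7]=[O:5])c2ccccc2)cc1`, is a formamide. N9 is bonded here to three carbons by single bonds: C4, C7 and the attached carbon of the phenyl group. C7 carries its hydrogen and a double bond to O5, and O5 has no other neighbour. N9 therefore bears two aryl groups, the phenyl group and the para-methylphenyl group, along with the formyl group.

Reactant and product are isomers: no atom enters or leaves, and one molecule reorganises. The para-methylphenyl group moves from O5 to N9, with C4 as its point of attachment. Four bonds change in the same step. C4-N9 forms and C4-O5 breaks. O5-C7 rises to a double bond and C7-N9 drops to a single bond. In the reactant, the ring carbon C4 bears oxygen; in the product, it bears nitrogen. The carbon C7 stays bonded to O5, N9 and its hydrogen throughout, and what changes at C7 is which of its two heteroatom neighbours holds the double bond. The phenyl group stays on N9, and the methyl group stays on its ring position, with neither group among the bonds that change. The reacting atoms are therefore C4, O5, C7 and N9.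

At B3LYP-D3(BJ)/def2-SVP in the gas phase: electronic energies, counted from the minimum at the reactant end of the path; a bond's progress is the share made of its change in Wiberg bond order between the path's two ends. The step has a barrier of 45.2 kcal/mol and a reaction energy of -17.9 kcal/mol. At the saddle point C4-N9 measures 1.93 Å (bond order 0.46) and C4-O5 measures 1.82 Å (bond order 0.49). 48%: so far, on the mean, the two forming and breaking bonds have come at the saddle point; over 111 steps of the class, computed alike, the median is 46%, and the middle eight tenths run from 45% to 47%: this step lies at the upper edge of that span, within a point of its end. Halved at the median of their reaction energies, -18.7 kcal/mol, these steps show a median of 46% at the saddle points of the more downhill half and of 46% in the other half: within a point of each other: in this class the two halves do not part; this step is of the less downhill half. Three classes computed alike, in the order of their median reaction energies, each with that median and with the median of how far the bonds have come at its saddle points: 85 steps of the kind a hydride shift from boron to carbon in the Lewis adduct of a borane and a carbonyl compound: -37.5 kcal/mol, 10%; this step's own class, 111 steps: -18.7 kcal/mol, 46%; 68 steps of the kind an ester pyrolysis (syn elimination of an acid from a carboxylic or carbonic ester): +9.2 kcal/mol, 53%. Eight of ten or more of the steps of this step's class keep within one point of its median; allow for as much on a next step of the class.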